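`CC(=O)c1cccc([C:4]#[N+:8][S-:7])c1.CO[CH:9]=[CH2:2]>>CO[C@H:9]1[C:4](c2cccc(C(C)=O)c2)=[N:8][S:7][CH2:2]1`

`CC(=O)c1cccc([C:4]#[N+:8][S-:7])c1.C[CH:9]=[CH2:2]>>CC(=O)c1cccc([C:4]2=[N:8][S:7][CH2:2][C@H:9]2C)c1`

As drawn, from left to right, either reaction is a 1,3-dipolar cycloaddition of a nitrile sulfide to an alkene.

The methoxy member carries a methoxy group on C9, an atom that gains a bond, and the methyl member carries a methyl group on that same atom; nothing else differs between the two drawings. The nitrile sulfide is common to both members. It is a chain of C4, N8 and S7, drawn with a triple bond C4-N8, a formal positive charge on N8 and a formal negative charge on S7. C4 is attached to a benzene ring that bears an acetyl group in the meta position, and neither the ring nor the acetyl group takes part in the bond changes as drawn. In each alkene, C9 and C2 are joined by a double bond; C2 is a terminal methylene, and C9 bears one hydrogen beside the varied group. In both members two bonds form, C4-C9 and S7-C2, and no bond breaks. C9-C2 drops to a single bond, and C4-N8 is drawn double in the product. Each product is a five-membered ring of C4, N8, S7, C2 and C9. There C4 holds the benzene ring, C2 is a methylene bound to S7, and C9 holds the methoxy group in the methoxy member and the methyl group in the methyl member.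

The level and the medium stay the same throughout: B3LYP-D3(BJ)/def2-SVP, in the gas phase; gaps of 1.0 kcal/mol or less are left uncalled; for either member a barrier is the height above the separated molecules; each structure is optimised at B3LYP-D3(BJ)/def2-SVP, and the harmonic frequencies are computed on it at the same level; the free energies are for 298.15 K, each molecule taken as an ideal gas at 1 atm; the free energy, unlike the electronic energy, counts that two separate molecules give up free motion to reach one saddle point.

In electronic energy, the methoxy member has a barrier of 7.1 kcal/mol and the methyl member one of 5.9 kcal/mol; between the two lies a gap of 1.2 kcal/mol, the methyl member being the lower.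

In free energy the calculation gives 20.5 kcal/mol for the methoxy member and 19.3 kcal/mol for the methyl member, a gap of 1.2 kcal/mol with the methyl member as the lower.

The methoxy member's barrier moves by +13.4 kcal/mol from electronic energy to free energy, the methyl member's by +13.4 kcal/mol: taken as the methyl member's barrier less the methoxy member's, the gap is -1.2 kcal/mol before the change and after, the same to the tenth.

Over 522 counted pairs, made of 364 reactions of this class, the median size of a barrier's move is 13.0 kcal/mol, that of a gap's move 0.5 kcal/mol; 1.0 kcal/mol or less is the move of eight gaps in ten; 284 of the pairs have a gap that is called in electronic energy: in free energy the order is kept in 229 of these, turned round in 1 and too close to call in 54; this pair is one of those counted.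

For a further pair of this class, take the gap in electronic energy as the estimate of the gap in free energy, usually to within 1.0 kcal/mol; a barrier by itself moves by 13.0 kcal/mol in the median, at least twice as far as a gap (0.5 kcal/mol); these numbers leave aside how near the harmonic treatment comes to the truth.

This pair's gap moves by 0.0 kcal/mol, within the allowance of 1.0 kcal/mol; the order of the two holds, with the methyl member the lower in electronic energy as in free energy.

How often such an estimate holds was counted on some computed cases of the class; for further cases it may hold less often.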